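`C1C[N+:8]([O-:6])=[CH:7]C1.CCC[C:9]#[N:5]`

One swap, nothing else: the group on the cyano carbon C9 is propyl in one member and methoxymethyl in the other. Both groups attach through a methylene, and the next atom out is carbon in propyl, oxygen in methoxymethyl. The other partner, `[O-][N+]1=CCCC1`, is the same in both.

Propyl member as drawn: `C1C[N+:8]([O-:6])=[CH:7]C1.CCC[C:9]#[N:5]>>CCC[C:9]1=[N:5][C@@H:7]2CCC[N:8]2[O:6]1`. The methoxymethyl member has `COCC#N` in place of `CCCC#N`, and the rest of the drawing stays.

Reading the drawing: C7-N5 forms and O6-C9 forms, closing a new ring of five atoms, O6, N8, C7, N5 and C9. C7-N8 drops to a single bond. N5-C9 is drawn triple on the left and double on the right. C9 is an atom that gains a bond, and the group sits directly on it. The swapped atom itself is one atom out from that methylene, outside the new ring.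

Open questions for these notes. What does the swap do to the barrier? How far has each new bond come in each member? Where does each step end?

Convention for all of this: barriers are counted from the separated molecules; unless something else is named they are given in electronic energy, in the gas phase, at ωB97M-V/def2-TZVP//B3LYP-D3(BJ)/def2-SVP. On the barrier, from the methoxymethyl member to the propyl member the barrier in electronic energy above the separated molecules at ωB97M-V/def2-TZVP//B3LYP-D3(BJ)/def2-SVP in the gas phase goes up by 1.3 kcal/mol, from 9.3 kcal/mol to 10.6 kcal/mol.

Now each member's transition state. O6-C9 ends on the carbon that carries the swapped group. The bond to ask about next is O6-C9, then C7-N5. How do those two stand against each other in each member? Bookkeeping for progress: the bond orders are of Wiberg's kind, in the IAO basis, at B3LYP-D3(BJ)/def2-SVP. At the transition state of the propyl member, O6-C9 and C7-N5 are about equally far along, and O6-C9 and C7-N5 are about equally far along at the transition state of the methoxymethyl member.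

Next, the two members side by side, distances and progress included: the two members are about the same in the C7-N5 distance, the O6-C9 distance, the mean share of their change in bond order that the two forming bonds have made and the synchronicity, all at the transition state. Where on the path does the saddle point stand? In the calculation, the transition state is central in both members.

Then the far end of the step, with the new ring closed: the reaction energy in electronic energy between the separate, relaxed molecules of the two sides at ωB97M-V/def2-TZVP//B3LYP-D3(BJ)/def2-SVP in the gas phase for the methoxymethyl member, -29.1 kcal/mol, is lower than that for the propyl member, -28.0 kcal/mol.

One last look at the two barriers: the barrier in electronic energy above the separated molecules at B3LYP-D3(BJ)/def2-SVP in the gas phase for the propyl member, 7.9 kcal/mol, is higher than that for the methoxymethyl member, 6.5 kcal/mol.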